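`CC(C)[CH:8]=[C:3]=O.C[C:7]1=[CH:6]C1>>CC(C)[C@@H:8]1[C:3](=O)[C@@H:6]2C[C@:7]12C` shows an isopropyl-substituted ketene and a methylcyclopropene joining into a cyclobutanone fused to the three-membered ring. Two bonds form, C8-C7 and C3-C6. For the geometry from which the path starts, at the reactant end of the path the two partners lie side by side in one complex.

Reactant end of the path, transition state, product end: in that order, the Wiberg orders (IAO basis, at B3LYP-D3(BJ)/def2-SVP) of the bonds that change: C8-C7 0.00, 0.13, 0.96; C3-C6 0.01, 0.52, 1.01; C8-C3 1.73, 1.52, 0.93; C6-C7 1.89, 1.36, 0.88.

C3-C6 joins the carbonyl carbon of the ketene to the hydrogen-bearing carbon of the ring double bond, and C8-C7 joins the carbon that carries the isopropyl group to the methyl-bearing ring carbon; at the transition state C3-C6, which forms, has gone through 51% of its change in bond order, the most among the bonds that form or break, and C8-C7, which forms, through 13%, the least. Over the bonds that form or break (C8-C7 and C3-C6), and not over those that only change their order, the synchronicity at the transition state comes to 0.42; at 1 all of them would have gone through the same share of their change in bond order. In the mode that belongs to the single imaginary frequency of 301i cm-1 at the transition state, C3-C6 has the largest share of the stretching of the two forming bonds: 96%.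

Atom by atom, the IAO charge, at B3LYP-D3(BJ)/def2-SVP, in e at the reactant end of the path, the transition state, the product end: C8 -0.36, -0.29, -0.16; C3 0.41, 0.30, 0.37; C6 -0.18, -0.15, -0.20; C7 0.03, 0.13, 0.04.

C3 is the central carbon of the ketene, doubly bonded to oxygen on one side and to C8 on the other; among the labelled atoms C3 has become more negative by 0.11 e on the way to the transition state, more than any other. Added up over the changing bonds that end at one atom, the Wiberg orders at the reactant end of the path, at the transition state and at the product end come to: C3 (C3-C6 and C8-C3): 1.74, 2.04, 1.94, highest at the transition state. For the joining of the ketene and the cyclopropene the calculation gives a barrier of 16.2 kcal/mol in electronic energy above the separated molecules at ωB97M-V/def2-TZVP//B3LYP-D3(BJ)/def2-SVP in the gas phase.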